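The forecaster could see the drawn structures, the bonds that change, the level and the medium, and it could see no number from the calculation. The step as drawn is `C[Si](C)(C)[C:8]1=[C:9](Cl)[CH2:2][C:7](=[O:4])[CH2:3]1>>C[Si](C)(C)[C:8]([C:9](Cl)=[CH2:2])=[CH2:3].[C-:7]#[O+:4]`. As drawn, from left to right, this step is a cheletropic loss of carbon monoxide from a cyclic ketone to a diene.

What do the structures show? The ring has five atoms: C7, C2, C9, C8 and C3. C7 carries the carbonyl oxygen O4 and stands opposite the double bond between C8 and C9. The trimethylsilyl group stands on C8 and the chlorine on C9. C2-C7 and C3-C7 break, so C7 leaves with O4 as carbon monoxide. C2-C9 rises to a double bond, C8-C3 rises to a double bond, C9-C8 drops to a single bond, and C7-O4 rises to a triple bond.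

How would the two breaking bonds compare? The forecaster reasoned that the carbonyl fragment would depart unevenly. It expected the two bonds to be unequal at the transition state. It expected C2-C7 on the chlorinated side to stretch further than C3-C7 on the silylated side.

How high would the barrier be? The forecaster reasoned that the two substituents would have a secondary influence because they sit on the alkene carbons. It expected neither group to lower the barrier strongly. It also reasoned that C7 would have to be pushed away before the diene and the carbon monoxide repaid the cost.

Where on the path would the transition state lie? The forecaster judged the overall change to be roughly thermoneutral, and it concluded that the transition state would sit in the middle of the path.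

Now the calculation. How long are the two bonds at the top of the path? One breaking bond runs from C2-C7 measuring 1.53 Å at the reactant end of the path to C2-C7 measuring 2.16 Å at the transition state. The forecast of 2.28 Å for C2-C7 was 0.12 Å too long, which counts as a hit. The other runs from C3-C7 measuring 1.53 Å at the reactant end of the path to C3-C7 measuring 2.09 Å at the transition state. The forecast of 2.15 Å for C3-C7 was 0.06 Å too long, which counts as a hit. C2-C7 at the transition state, 2.16 Å, is longer than C3-C7, 2.09 Å.

What motion carries the step? The optimised structure has a single imaginary frequency of 500i cm-1. Of the stretching of the two breaking bonds in the imaginary mode, C2-C7 makes up 44%. The path has a single stage.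

How high is the climb? Energies are given in electronic energy at ωB97M-V/def2-TZVP//B3LYP-D3(BJ)/def2-SVP in the gas phase, unless something else is named, and a barrier is counted from the reactant at its lowest located minimum. The calculation arrives at a 56.7 kcal/mol barrier in electronic energy above the reactant at its lowest located minimum at ωB97M-V/def2-TZVP//B3LYP-D3(BJ)/def2-SVP in the gas phase. The blind forecast of 47.0 kcal/mol for the barrier in electronic energy above the reactant at its lowest located minimum at ωB97M-V/def2-TZVP//B3LYP-D3(BJ)/def2-SVP in the gas phase was 9.7 kcal/mol too low. For the whole step, the computed figure is a reaction energy of 27.6 kcal/mol in electronic energy between the separate, relaxed molecules of the two sides at ωB97M-V/def2-TZVP//B3LYP-D3(BJ)/def2-SVP in the gas phase. In electronic energy at this level, the step lies further uphill than the roughly thermoneutral change that the forecaster expected.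

How far has the electronic change come at the top? Bond orders are Wiberg bond orders in the IAO basis and charges are IAO charges, at B3LYP-D3(BJ)/def2-SVP. The two breaking bonds stand at a bond order of 0.38 for C2-C7 at the transition state and a bond order of 0.42 for C3-C7. The carbon chain of the coming diene carries a bond order of 1.42 for C2-C9, a bond order of 1.40 for C8-C3 and a bond order of 1.37 for C9-C8. The departing carbonyl group has a bond order of 2.26 for C7-O4. The charge on the departing carbon runs from 0.39 e on C7 at the reactant end of the path to 0.21 e on C7 at the transition state. C2-C7 stands at 60% of its change in bond order, and C3-C7 stands at 56% of its change in bond order. C2-C7 and C3-C7 are about equally far along at the transition state. On average the two breaking bonds stand at 58% of their change in bond order at the transition state. The blind forecast that the transition state would be central holds: this is a central transition state.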